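One group is swapped and the rest of the structure stays: `C[C@H:4]1[CH:6]=[C:9](C2OCCO2)[CH2:8][S:1]1(=O)=O` carries a 1,3-dioxolan-2-yl group on C9, and `C[Si](C)(C)O[C:9]1=[CH:6][C@@H:4](C)[S:1](=O)(=O)[CH2:8]1` carries a trimethylsiloxy group on the same atom. Each reactant is a five-membered ring of four carbons and one sulfur, and the sulfur carries two oxygens. The step, drawn for the dioxolanyl member, is `C[C@H:4]1[CH:6]=[C:9](C2OCCO2)[CH2:8][S:1]1(=O)=O>>C/[CH:4]=[CH:6]/[C:9](C1OCCO1)=[CH2:8].O=[S:1]=O`. C4-S1 breaks and C8-S1 breaks. Sulfur dioxide leaves, and the carbon chain remains as a diene.

Where does the swap sit? C9 stands on neither breaking bond. It is bonded to C8, which loses its bond to S1, and to C6, which is bonded to C4. Two things have to be known before anyone speaks of an effect. Does the group on C9 touch the barrier at all? And if it does, does the difference show at C8-S1, next to the group, at C4-S1, further off, or at both?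

Any energy needs its terms stated. Unless something else is named, an energy here is an electronic energy at ωB97M-V/def2-TZVP on geometries from B3LYP-D3(BJ)/def2-SVP in the gas phase and a barrier is counted from the reactant at its lowest located minimum. As for the barrier, going from the trimethylsiloxy member to the 1,3-dioxolan-2-yl member raises the barrier in electronic energy above the reactant at its lowest located minimum at ωB97M-V/def2-TZVP//B3LYP-D3(BJ)/def2-SVP in the gas phase by 1.8 kcal/mol, from 29.4 kcal/mol to 31.2 kcal/mol.

One number of that kind leaves the place of the difference open. The transition states have to be inspected, and bond orders and charges need their terms as well: the bond orders are of Wiberg's kind, in the IAO basis and the charges are IAO charges, at B3LYP-D3(BJ)/def2-SVP. Where on the path do the two saddle points stand? The transition state is central in both members.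

The bond next to the group is C8-S1. How far has it come in each member? The share of its change in bond order that C8-S1 has made at the transition state of the 1,3-dioxolan-2-yl member, 46%, is larger than that at the transition state of the trimethylsiloxy member, 34%. What charge does C8 carry at that point? The charge on C8 at the transition state of the 1,3-dioxolan-2-yl member, -0.35 e, is more positive than that at the transition state of the trimethylsiloxy member, -0.41 e. Is the difference confined to that end of the ring? Take the other breaking bond, C4-S1, and the atoms C4 and S1: the two members are about the same in the share of its change in bond order that C4-S1 has made, the charge on C4 and the charge on S1, all at the transition state. Which of the two bonds has come further in the trimethylsiloxy member? At the transition state of the trimethylsiloxy member, C4-S1 is further along than C8-S1.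

Where does the step end? The reaction energy in electronic energy between the separate, relaxed molecules of the two sides at ωB97M-V/def2-TZVP//B3LYP-D3(BJ)/def2-SVP in the gas phase for the trimethylsiloxy member, 16.6 kcal/mol, is lower than that for the 1,3-dioxolan-2-yl member, 18.8 kcal/mol. One more check is owed: does the difference hang on the level of theory? The barrier in electronic energy above the reactant at its lowest located minimum at B3LYP-D3(BJ)/def2-SVP in the gas phase for the 1,3-dioxolan-2-yl member, 17.0 kcal/mol, is higher than that for the trimethylsiloxy member, 15.1 kcal/mol.

Does the barrier in this pair go with the progress of C8-S1?

In this pair the lower barrier in electronic energy above the reactant at its lowest located minimum at ωB97M-V/def2-TZVP//B3LYP-D3(BJ)/def2-SVP in the gas phase goes with the smaller share of its change in bond order that C8-S1 has made at the transition state.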